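The first thought on seeing the structures goes to the atoms that have to meet: `O=C1CC[N+:2](=[CH2:6])[N-:4]1.C1CC([CH:9]=[CH2:5])C1>>O=C1CC[N:2]2[CH2:6][CH2:5][C@H:9](C3CCC3)[N:4]12`. The step drawn here, read from left to right, is a 1,3-dipolar cycloaddition of an azomethine imine to an alkene. Partner A is `[CH2:6]=[N+:2]1CCC(=O)[N-:4]1`, which bears N2, N4 and C6, and partner B is `[CH2:5]=[CH:9]C1CCC1`, which bears C5 and C9. In partner A a five-membered ring holds the positively charged N2 and the negatively charged N4 side by side. N4 is bonded to the carbonyl carbon of that ring, two methylene groups link the carbonyl carbon to N2, and the methylene carbon C6 is attached to N2 by a double bond. In partner B the alkene has C5 as its unsubstituted end and C9 as the end that bears the cyclobutyl group. Two bonds form, C6-C5 and N4-C9, and a new ring closes that holds N2, N4, C5, C6 and C9. C6-N2 drops to a single bond, and so does C5-C9. The cyclobutyl group stays intact and remains on C9 in the product.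

The forecaster reasoned that C6 would be the electrophilic end of the dipole. It expected C5 to be the nucleophilic end of the alkene and the easier end to reach. The forecaster concluded that the bond between these two ends should be the shorter of the two forming bonds at the saddle point. The forecaster thought that the adjacent carbonyl would stabilize the charge on N4 and make that nitrogen a softer partner. It expected the cyclobutyl group on C9 to push N4 and C9 further apart at the saddle point. The forecaster judged that neither partner would be strongly activated, and that the barrier should be moderate. The forecaster pictured a transition state that would sit midway along the path. The forecaster inferred from all this one distance for each forming bond and one value for the barrier.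

In the calculation, the path has a single stage, with a single imaginary frequency of 363i cm-1 at the saddle point, and the saddle point on this path has the endo shape. The optimised structure has C6-C5 measuring 2.13 Å at the transition state; the forecast of 2.18 Å for C6-C5 is 0.05 Å longer than the calculated value and counts as a hit. On the nitrogen side of the dipole the same structure has N4-C9 measuring 2.37 Å; the forecast of 2.52 Å for N4-C9 is 0.15 Å longer than the calculated value and counts as a hit. For scale, the path ends with C6-C5 measuring 1.54 Å at the product end of the path and N4-C9 measuring 1.46 Å.

By bond order is meant the Wiberg bond order in the IAO basis, by charge the IAO charge, at B3LYP-D3(BJ)/def2-SVP. Between the two forming bonds, the bond order of C6-C5 at the transition state, 0.42, is larger than that of N4-C9, 0.25. The two bonds drawn double in the reactants stand at a bond order of 1.36 for C6-N2 at the transition state and a bond order of 1.52 for C5-C9. Counted against the whole path, C6-C5 has made 42% of its change in bond order, and N4-C9 has made 26% of its change in bond order. On average the two forming bonds stand at 34% of their change in bond order, and the calculation adds a synchronicity of 0.76 at the transition state. The blind forecast that the transition state would be central does not hold: the saddle point is early.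

Among the frontier orbitals of the two partners, the gap from the HOMO of partner A to the LUMO of partner B at B3LYP-D3(BJ)/def2-SVP, 6.6 eV, is larger than the gap from the HOMO of partner B to the LUMO of partner A at B3LYP-D3(BJ)/def2-SVP, 5.2 eV. At the saddle point partner B has given up 0.05 e of charge at the transition state, and partner A has taken up 0.05 e of charge at the transition state.

Turning to energy, here the level is PBE0-D3(BJ)/def2-TZVP//B3LYP-D3(BJ)/def2-SVP in the gas phase, energies are told in electronic energy and a barrier is measured from the separated molecules, save where something else is named. The overall step comes to a -47.0 kcal/mol reaction energy at PBE0-D3(BJ)/def2-TZVP//B3LYP-D3(BJ)/def2-SVP in the gas phase, in electronic energy, between the separate, relaxed molecules of the two sides. For the climb itself, on the geometries optimised at B3LYP-D3(BJ)/def2-SVP, the saddle point's and those of the minima on both sides, the barrier in electronic energy above the separated molecules in the gas phase comes to 3.0 kcal/mol at B3LYP-D3(BJ)/def2-SVP, 6.9 kcal/mol at ωB97X-D/6-311+G(d,p), 9.3 kcal/mol at ωB97X-D/def2-TZVP and 5.9 kcal/mol at PBE0-D3(BJ)/def2-TZVP. The blind forecast of 13.0 kcal/mol for the barrier in electronic energy above the separated molecules at PBE0-D3(BJ)/def2-TZVP//B3LYP-D3(BJ)/def2-SVP in the gas phase lies 7.1 kcal/mol over the calculated value.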